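Which bonds have to be made and broken in `CS[C:5](=[S:4])[O:9][c:8]1cccc(C#N)c1>>CS[C:5]([S:4][c:8]1cccc(C#N)c1)=[O:9]`?

C8-S4 forms and C8-O9 breaks. The step drawn here, read from left to right, is a 1,3 shift of an aryl group from oxygen to sulfur in O-aryl thiono compounds. The molecule on the left is a dithiocarbonate with a terminal thiono sulfur, S4: C5 holds S4 by a double bond, O9 by a single bond, and a further sulfur that carries a methyl group. O9 bridges C5 and the ring carbon C8. The ring has six carbons and one cyano group. That cyano group stands meta to C8, and both ring positions next to C8 carry hydrogen. C8 itself bears no hydrogen: its partners are two ring carbons and O9. The molecule on the right is an isomer, also a dithiocarbonate, with a carbonyl group at C5. O9-C5 rises to a double bond, and O9 is a terminal oxygen with C5 as its one partner. C5-S4 drops to a single bond, and S4 bridges C5 and C8. C5 has three partners on each side, none of them hydrogen.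

The two levels differ in how the energy is computed, not in the structures: the geometries are those of B3LYP-D3(BJ)/def2-SVP; electronic energies in the gas phase are used throughout; each reaction energy is taken between the reactant and the product, each at its lowest located minimum. The reaction energy of this step is -13.5 kcal/mol at B3LYP-D3(BJ)/def2-SVP, -15.8 kcal/mol at B3LYP-D3(BJ)/def2-TZVP: the reaction energy shifts by -2.3 kcal/mol. For this class (253 counted steps), the same change of level shifts the reaction energy by -2.4 kcal/mol in the median, by -2.9 kcal/mol to -2.2 kcal/mol in eight of ten; not among those counted, this step lies inside that span. For a further step of this class, the reaction energy at B3LYP-D3(BJ)/def2-TZVP is estimated as the one at B3LYP-D3(BJ)/def2-SVP less 2.4 kcal/mol, give or take 0.5 kcal/mol (how far that span reaches from its median); what the margin covers is the shift's spread among the counted steps, not the error of either level. This step by the rule: -13.5 kcal/mol less 2.4 kcal/mol comes to -15.9 kcal/mol; the calculation at B3LYP-D3(BJ)/def2-TZVP has -15.8 kcal/mol, a gap of 0.1 kcal/mol, inside the margin; taken over unchanged, the value at B3LYP-D3(BJ)/def2-SVP would lie 2.3 kcal/mol from the one at B3LYP-D3(BJ)/def2-TZVP.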